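Question: which molecules meet in this step, which bonds are new on the product side, and which are gone?

Drawn as `CO[CH:5]=[C:2]=O.CC(C)[CH:8]=[C:1]=O>>CO[C@H:5]1[C:2](=O)[C@H:8](C(C)C)[C:1]1=O`, the step has a methoxy group on C5 and an isopropyl group on C8, and each of these two carbons also bears one hydrogen. The step drawn here, read from left to right, is a [2+2] cycloaddition of two ketenes to a cyclobutane-1,3-dione.

On the left stand two ketenes. The molecule `CO[CH:5]=[C:2]=O` is the ketene that bears the methoxy group: C5-C2 is its carbon-carbon double bond, and C2 is its carbonyl carbon. The molecule `CC(C)[CH:8]=[C:1]=O` is the ketene that bears the isopropyl group: C8-C1 is its carbon-carbon double bond, and C1 is its carbonyl carbon. Neither C2 nor C1 bears a hydrogen.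

On the right stands one molecule, `CO[C@H]1C(=O)[C@H](C(C)C)C1=O`, a four-membered carbocycle with two ketone groups on opposite corners of the ring.

Two bonds form, C5-C1 and C2-C8, and each joins the substituted carbon of one ketene to the carbonyl carbon of the other. The ring holds C5, C2, C8 and C1 in that order, and C5-C1 closes it. C5-C2 drops to a single bond, and C8-C1 drops to a single bond. The drawing of the product specifies a configuration at C5 and at C8.

A reaction energy here is the product side's energy less the reactant side's, taken between the separate, relaxed molecules of the two sides; in this class two molecules become one; geometries, harmonic frequencies and energies are all computed at B3LYP-D3(BJ)/def2-SVP in the gas phase; each species counts as an ideal gas at 1 atm, 298.15 K. The correction of this step is +16.7 kcal/mol: its reaction energy is -35.3 kcal/mol in electronic energy and -18.6 kcal/mol in free energy. The entropy term alone comes to +14.0 kcal/mol: the product is one molecule where two moved and turned freely, and that motion is now vibration; the remaining +2.7 kcal/mol of the correction comes from zero-point energy and thermal enthalpy. Over all 22,021 computed steps in which two molecules become one, whatever their class, none larger than 28 non-hydrogen atoms, the median correction is +18.1 kcal/mol, four in five from +16.1 kcal/mol to +19.7 kcal/mol; for a step whose class is not counted, that gives: electronic reaction energy plus 18.1 kcal/mol, margin 2.0 kcal/mol. That margin comes from the classes counted, most of them cycloadditions, and does not hold for every class: many steps that join two molecules add only about 15 kcal/mol. Narrowed to this class (52 counted steps) the median correction is +16.6 kcal/mol and four in five fall between +15.8 kcal/mol and +17.3 kcal/mol; the step told here stands inside that range. The reaction energy in free energy of a further step of this class is estimated by its electronic reaction energy plus 16.6 kcal/mol, the margin being 0.8 kcal/mol, as far as that range reaches from the median; such a margin covers the correction alone and says nothing of how accurate either reaction energy is. This step by the coarser rule: -17.2 kcal/mol, against -18.6 kcal/mol from the calculation, a gap of 1.4 kcal/mol, inside that rule's margin of 2.0 kcal/mol. The class's rule, worked likewise: -35.3 kcal/mol plus 16.6 kcal/mol gives -18.7 kcal/mol, 0.1 kcal/mol from the computed -18.6 kcal/mol, inside the class's margin of 0.8 kcal/mol; here the class's rule comes nearer.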